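The bonds to be made in `COC(=O)[N-:3]/[N+:2](C)=[N:8]/C.C[CH:4]=[CH2:9]>>COC(=O)[N:3]1[N:2](C)[N:8](C)[C@@H:4](C)[CH2:9]1` are N8-C4 and N3-C9. The step drawn here, read from left to right, is a 1,3-dipolar cycloaddition of an azimine to an alkene. As drawn, no bond has to break. C4-C9 drops to a single bond. N8-N2 drops to a single bond as well. The azimine is a chain of three nitrogens. N3, at one end, carries the formal negative charge and a methoxycarbonyl group. N2, in the middle, carries the formal positive charge and a methyl group. N8, at the other end, carries a methyl group. The alkene is propene: C4 bears the methyl group and one hydrogen, and C9 is the methylene end. The drawing joins the methyl-bearing end of the nitrogen chain to the methyl-bearing alkene carbon, and the nitrogen with the methoxycarbonyl group to the methylene end. At the saddle point the reacting atoms form a ring of five atoms, and the shape is exo. The product is a saturated five-membered ring holding N3, N2, N8, C4 and C9, with no formal charge on any atom, and C4 is a stereocentre. No structure was relaxed in a solvent model: each such model acts on the gas-phase geometries as they are; every barrier is taken from the separated molecules; the level is B3LYP-D3(BJ)/def2-SVP throughout, and the kind of energy is electronic. The barrier of this step is 5.2 kcal/mol in the gas phase, 7.8 kcal/mol in a conductor-like polarizable continuum model of toluene: a change of +2.6 kcal/mol. Looking at all 203 counted steps of this class, eight of ten shifts lie from +1.0 kcal/mol to +3.5 kcal/mol, around a median of +2.3 kcal/mol; this step is one of the counted; it lies within that span. Where a further step of this class comes in, the barrier in the gas phase plus 2.3 kcal/mol serves as the estimate of the one in the conductor-like model of toluene, in most cases within 1.3 kcal/mol, the farthest that the span runs from its median; the margin speaks of the shift alone and leaves open whether the continuum model is right; more than half of the median shift is margin here (1.3 kcal/mol of 2.3 kcal/mol): the direction carries to a further step, the size much less so. With this step's own numbers the rule reads 5.2 kcal/mol plus 2.3 kcal/mol, or 7.5 kcal/mol, beside 7.8 kcal/mol computed in the conductor-like model of toluene; the two lie 0.3 kcal/mol apart, inside the margin; with nothing added the gap would be 2.6 kcal/mol.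

How often such an estimate holds was counted on some computed cases of the class; for further cases it may hold less often.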